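Exam question: given `CCC[C@H:1]1[CH2:6][C:4](=O)[O:3]1>>CCC[CH:1]=[O:3].O=[C:4]=[CH2:6]`, which bonds are lost, which gain order, and what does each molecule carry at its reacting atoms?

As drawn, from left to right, this step is a [2+2] cycloreversion of a beta-lactone to a ketene and a carbonyl compound.

C6-C1 and O3-C4 are the two bonds that break. Both belong to the ring of four atoms in the reactant, a cyclic ester made up of C1, C6, C4 and O3. No bond forms between atoms that are apart in the reactant. C1-O3 rises to a double bond, and this carbonyl group belongs to butanal, the aldehyde on the product side. C6-C4 rises to a double bond in the other product, ketene. C1 bears a propyl chain and one hydrogen; as drawn, it is a stereocentre in the reactant, and in butanal it is the aldehyde carbon, with the stereocentre gone. C6 is a methylene carbon on both sides. C4 is the carbonyl carbon of the ester in the reactant and the central carbon of the two cumulated double bonds in ketene.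

A reaction energy here is the product side's energy less the reactant side's, taken between the separate, relaxed molecules of the two sides; the class is one in which one molecule becomes two; the geometries, the harmonic frequencies and the energies all come from one level, B3LYP-D3(BJ)/def2-SVP in the gas phase; each species counts as an ideal gas at 1 atm, 298.15 K.

For this step the calculation gives a reaction energy of 30.9 kcal/mol in electronic energy and of 13.0 kcal/mol in free energy: its correction is -17.9 kcal/mol.

One molecule ends as two, so vibration has turned into free motion: the entropy term alone comes to -13.5 kcal/mol; the rest of the correction, -4.4 kcal/mol, is zero-point energy and thermal enthalpy.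

Taking every class together, over 8,144 computed steps in which one molecule becomes two, none larger than 24 non-hydrogen atoms, the median of the corrections is -15.1 kcal/mol and four in five fall between -17.1 kcal/mol and -13.3 kcal/mol; a step of an unknown class can go by this: take 15.1 kcal/mol off its electronic reaction energy, give or take 2.0 kcal/mol. The margin is too narrow for some kinds of splitting, though, which take off about 18 kcal/mol.

Among 167 counted steps of this class the median correction is -17.5 kcal/mol; -18.4 kcal/mol to -16.9 kcal/mol holds four in five; this step lies inside that range.

To estimate the reaction energy in free energy of a further step of this class, take 17.5 kcal/mol off its electronic reaction energy and allow 0.9 kcal/mol, that range's farthest reach from its median; the margins told here describe the correction's spread, not the reaction energy's accuracy.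

Worked on this step, the rule by the count of molecules gives 15.8 kcal/mol; computed: 13.0 kcal/mol; 2.8 kcal/mol apart, outside the count's margin of 2.0 kcal/mol.

By the class's rule the estimate is 30.9 kcal/mol less 17.5 kcal/mol, or 13.4 kcal/mol: a gap of 0.4 kcal/mol to the computed 13.0 kcal/mol, inside that rule's margin of 0.9 kcal/mol; of the two the class's rule lands nearer.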